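On seeing `C[C:8](=O)[C:1](C)(C)/[C:6](O)=[CH:4]\C` beside `C[C:8](=O)[C@H:4](C)[C:6](O)=[C:1](C)C`, the forecaster thought of an acetyl group walking across an allylic frame. The drawn structures say this much to anyone: C8 is the carbonyl carbon of the acetyl group, C1 is the quaternary carbon that carries it along with two methyl groups, C6 bears the hydroxyl group, and C4 is the outer carbon of the enol double bond. C1-C8 breaks. C8-C4 forms. C6-C4 drops to a single bond. C1-C6 rises to a double bond. The reacting atoms C1, C6, C4 and C8 make a ring of four atoms at the transition state.

What would somebody without a computer make of that? The forecaster pictured C8 bridging C1 and C4 in one migration. It reasoned that an acyl carbon should migrate more easily than an alkyl carbon would. It also reasoned that the old carbon-carbon bond would have to give way before the new one could pay much back, so the forecaster expected a costly climb. The forecaster judged that moving the acetyl group off the quaternary carbon and gaining a more substituted enol should release energy, and it thought that this and the help of the enol should ease the barrier. The forecaster argued that the geometry of a four-centre migration would force both partial bonds to be stretched alike, so it concluded that the transition state would be central. It expected the forming bond to be the longer of the two partial bonds.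

Now to what has to be known, one item at a time. Is this really a saddle point for the shift, and what moves in it? The optimised structure has a single imaginary frequency of 718i cm-1, and of the stretching of the two forming and breaking bonds in the imaginary mode, C8-C4 makes up 50%. As for the course of the path, the path has a single stage.

How long is the new bond where the energy peaks? The saddle point shows C8-C4 measuring 2.06 Å at the transition state, against C8-C4 measuring 1.53 Å at the product end of the path. On that distance: the blind forecast of 2.25 Å for C8-C4 at the transition state is 0.19 Å longer than the calculated value.

And the old bond? It starts with C1-C8 measuring 1.55 Å at the reactant end of the path, and at the top one finds C1-C8 measuring 2.02 Å at the transition state. The forecast of 2.15 Å for C1-C8 is 0.13 Å longer than the calculated value and counts as a hit.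

Lengths alone do not tell how much bonding is left. A convention is needed here: the bond orders are of Wiberg's kind, in the IAO basis and the charges are IAO charges. The computed structure carries a C8-C4 bond order of 0.43 at the transition state and a C1-C8 bond order of 0.44. The frame between them shows a C1-C6 bond order of 1.19 and a C6-C4 bond order of 1.22. Where on the way from reactant to product does that place the saddle point? In the calculation, on average the two forming and breaking bonds stand at 49% of their change in bond order. Regarding its position, the blind forecast that the transition state would be central holds: this is a central transition state.

Does charge collect on the migrating carbon? The calculation has C8 with a charge of 0.39 e at the reactant end of the path and C8 with a charge of 0.35 e at the transition state.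

What remains is the energy, and an energy needs its terms stated: what follows is electronic energy at B3LYP-D3(BJ)/def2-SVP in the gas phase wherever nothing else is named, with each barrier counted from the minimum at the reactant end of the path. What do the two ends of the path differ by? The minima are linked by a reaction energy in electronic energy between the minima at the two ends of the path at B3LYP-D3(BJ)/def2-SVP in the gas phase that comes to -5.2 kcal/mol. How high is the climb, and does the answer depend on the functional? A check on the same geometries yields a 54.4 kcal/mol barrier in electronic energy above the minimum at the reactant end of the path at ωB97M-V/def2-TZVP//B3LYP-D3(BJ)/def2-SVP in the gas phase. A second check yields a 53.4 kcal/mol barrier in electronic energy above the minimum at the reactant end of the path at M06-2X/def2-TZVP//B3LYP-D3(BJ)/def2-SVP in the gas phase. The geometry's own level returns a 48.9 kcal/mol barrier in electronic energy above the minimum at the reactant end of the path at B3LYP-D3(BJ)/def2-SVP in the gas phase. For the height, the blind forecast of 36.0 kcal/mol for the barrier in electronic energy above the minimum at the reactant end of the path at B3LYP-D3(BJ)/def2-SVP in the gas phase lies 12.9 kcal/mol under the calculated value.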